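`C[C:1]1(C)[C:5](=O)[O:8][C@@H:6]1C1CCC1`

Two methyl groups sit on C1 and a cyclobutyl group sits on C6 in the reaction as drawn: `C[C:1]1(C)[C:5](=O)[O:8][C@@H:6]1C1CCC1>>C[C:1](C)=[C:5]=O.C1CC([CH:6]=[O:8])C1`. As drawn, from left to right, this step is a [2+2] cycloreversion of a beta-lactone to a ketene and a carbonyl compound.

I read this the way I read any scheme, by walking round the atoms. The reactant, `C[C:1]1(C)[C:5](=O)[O:8][C@@H:6]1C1CCC1`, has a four-membered ring holding the ester group, and a second four-membered ring, all carbon, hangs off it as the cyclobutyl substituent. C1 carries the two methyl groups and has four carbon neighbours, with no hydrogen of its own. C5 is the carbonyl carbon, joined to C1, to O8 and by a double bond to the carbonyl oxygen. O8 is the ring oxygen, placed between C5 and C6. C6 bears one hydrogen and the cyclobutyl group, and it is the one stereocentre drawn in the reactant. Next to C6, the attached carbon of the cyclobutyl group bears one hydrogen and two methylene groups of its ring.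

Now the bonds. C1-C6 breaks and O8-C5 breaks; these two ring bonds share no atom, so the ring comes apart into two molecules. The other two ring bonds, which also share no atom, stay in place and change in kind: C1-C5 rises to a double bond, and C6-O8 rises to a double bond.

One product is `C[C:1](C)=[C:5]=O`, dimethylketene. C1 keeps both methyl groups, and C5 keeps its carbonyl oxygen, so C5 ends up with a double bond on each side. The other product is `[O:8]=[CH:6]C1CCC1`, cyclobutanecarbaldehyde. C6 keeps its hydrogen and its cyclobutyl group, and O8 is now the aldehyde oxygen. The stereocentre drawn at C6 is gone from this product. The methyl groups and the cyclobutyl ring appear unchanged on both sides of the arrow, and every atom of the reactant turns up in one of the two products.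

How far have C1-C6 and O8-C5 come at the saddle point of this step?

Energies are electronic, at B3LYP-D3(BJ)/def2-SVP in the gas phase, counted from the minimum at the reactant end of the path; how far a bond has come means the share made of its change in Wiberg bond order between the path's two ends. This step's barrier is 57.0 kcal/mol and its reaction energy +29.8 kcal/mol. The saddle point in numbers: C1-C6 2.28 Å (bond order 0.29) and O8-C5 1.87 Å (bond order 0.37). On the mean the two breaking bonds have come 67% of their way at the saddle point; the 143 steps of its class computed alike show a median of 62%, eight of ten between 55% and 68%: this step lies at the upper edge of that span. Up to a reaction energy of +25.4 kcal/mol, their median, these steps make up the less uphill half, with saddle points at a median of 57%; the other half at 65%: in this class the bonds have come less far at the saddle points of the less uphill steps; this step is of the more uphill half. Three classes computed alike, in the order of their median reaction energies, each with that median and with the median of how far the bonds have come at its saddle points: 258 steps of the kind a 1,3-dipolar cycloaddition of an azomethine ylide to an alkene: -43.0 kcal/mol, 27%; 66 steps of the kind a transfer of two hydrogens from formic acid to a carbonyl group, drawn as one step: -17.7 kcal/mol, 42%; this step's own class, 143 steps: +25.4 kcal/mol, 62%.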